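`N#Cc1cccc([C:7]2=[CH:3][CH:8]=[CH:1][CH2:10][S:2](=O)(=O)[CH2:5]2)c1`

C10-S2 and C5-S2 are the two bonds that have to break in `N#Cc1cccc([C:7]2=[CH:3][CH:8]=[CH:1][CH2:10][S:2](=O)(=O)[CH2:5]2)c1>>N#Cc1cccc([C:7](/[CH:3]=[CH:8]\[CH:1]=[CH2:10])=[CH2:5])c1.O=[S:2]=O`. Between atoms that start unbonded, the drawing makes no new link.

As drawn, from left to right, this step is a cheletropic loss of sulfur dioxide from a 2,7-dihydrothiepine 1,1-dioxide to a hexa-1,3,5-triene whose middle double bond is cis along the chain.

What does the reactant hold? It is a single seven-membered ring closed through sulfur, with S2, C10, C1, C8, C3, C7 and C5 in that order around it. S2 carries two oxygens as well as its two ring neighbours, C10 and C5. The ring's two double bonds are C3-C7 and C1-C8, and the single bond C8-C3 joins them into a diene inside the ring.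

What sits at the reacting atoms? C5 and C10 are methylene carbons with two hydrogens each. C1, C8 and C3 bear one hydrogen each. C7 has no hydrogen: it carries a phenyl ring, and that phenyl ring has a cyano group in the meta position to C7.

What comes out of the step? S2 departs with its two oxygens as sulfur dioxide, `O=S=O`. The open chain `[CH2:10]=[CH:1]/[CH:8]=[CH:3]\[C:7](=[CH2:5])c1cccc(C#N)c1` remains. In this chain C7-C5, C8-C3 and C10-C1 each rise to a double bond, while C3-C7 and C1-C8 each drop to a single bond. C5 and C10 now stand at the two ends of the chain as methylene ends, and C7 keeps its aryl group.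

Electronic energies in the gas phase, barriers from the reactant at its lowest located minimum; both levels on geometries from B3LYP-D3(BJ)/def2-SVP.

19.8 kcal/mol at B3LYP/def2-SVP, 21.3 kcal/mol at B3LYP-D3(BJ)/def2-SVP: this step's barrier moves by +1.5 kcal/mol between the two.

Over 137 steps of the class, computed alike, that change has a median of +1.6 kcal/mol; its middle eight tenths run from +0.9 kcal/mol to +1.8 kcal/mol: this step lies inside that span.

Take the barrier at B3LYP/def2-SVP of a next step computed alike and add the median of its class; the barrier at B3LYP-D3(BJ)/def2-SVP should lie within 0.7 kcal/mol of that: in eight of ten cases or more a counted step stayed within the allowance.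

Taken as it is, this step's barrier at B3LYP/def2-SVP misses the one at B3LYP-D3(BJ)/def2-SVP by 1.5 kcal/mol; with the median added it reads 21.4 kcal/mol and misses by 0.1 kcal/mol: within the allowance.

This step is one of the 137 steps counted. With the geometries unchanged, a better level, ωB97M-V/def2-TZVP, gives this step a barrier of 38.2 kcal/mol.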